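The forecaster could see the two drawn reactants, the drawn product and the list of bonds that change; it could see no geometry, no energy and no orbital of the saddle point. The reactants are `C=[N+]=[N-]` and `C=C(C)C1CC1`, and the product is `CC1(C2CC2)CN=NC1`. In full, with the labels used below, the step is `[CH2:4]=[N+:5]=[N-:6].C[C:8](C1CC1)=[CH2:1]>>C[C@@:8]1(C2CC2)[CH2:4][N:5]=[N:6][CH2:1]1`. As for names, partner A is `[CH2:4]=[N+:5]=[N-:6]`, which bears C4, N5 and N6, and partner B is `[CH2:1]=[C:8](C)C1CC1`, which bears C1 and C8. In partner B the carbon C8 carries a methyl group and a cyclopropyl ring, whereas C1 is a bare methylene end. Two bonds form: C4-C8 is a new bond from the methylene carbon of partner A, and N6-C1 is a new bond from its terminal nitrogen. The product ring as drawn has five members, among them a nitrogen-nitrogen double bond.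

From these structures the forecaster reasoned toward four quantities. It reasoned that joining C4 to the carbon with the two substituents is the less usual way round for this addition, so that the barrier should lie somewhat above that of a plain terminal alkene. The forecaster thought that the methyl and cyclopropyl groups would push up the filled orbital of the alkene, which should help the interaction with the empty orbital of the other molecule. It expected the approach of C4 to the cyclopropyl-bearing carbon to cost energy in return. On balance the forecaster expected a barrier in the middle of the range for additions of this type. For the geometry, the forecaster argued that C4-C8 would be the more stretched of the two new bonds at the saddle point, since C8 bears both substituents, while N6-C1 should be comparatively advanced. The forecaster judged that both partners would be only slightly deformed at the saddle point, and it expected both new bonds to stand well away from their final lengths. Its guess for the position of the transition state was therefore early.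

The geometry comes before any energy. In the optimised saddle point the reacting atoms form a ring of five atoms, and the structure has a single imaginary frequency of 469i cm-1. The carbon-carbon contact is taken up here: the calculation finds a C4-C8 distance of 2.23 Å at the transition state. The forecast of 2.35 Å for C4-C8 came out 0.12 Å too long, which counts as a hit. For reference, the same contact reaches a C4-C8 distance of 1.55 Å at the product end of the path. The nitrogen-carbon contact is treated likewise, and the saddle point shows an N6-C1 distance of 2.28 Å at the transition state. On this second distance, the forecast of 2.25 Å for N6-C1 came out 0.03 Å too short, which counts as a hit. Its end value is an N6-C1 distance of 1.48 Å at the product end of the path. The guess that C4-C8 would be the more stretched new bond at the saddle point did not hold, since N6-C1 stands further from its final length.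

Distances alone leave open how much bonding has developed, and for that question a convention is needed: charges are IAO charges and bond orders are Wiberg bond orders in the IAO basis, at B3LYP-D3(BJ)/def2-SVP. Among the bonds within the two partners, the computed structure has a bond order of 1.54 for C8-C1 at the transition state and a bond order of 1.29 for C4-N5. For the two new bonds, the bond order of C4-C8 at the transition state, 0.35, and that of N6-C1, 0.32, are about the same. Expressed as progress, on average the two forming bonds stand at 34% of their change in bond order at the transition state. Regarding the place of the saddle point along the path: the blind forecast that the transition state would be early holds: the transition state is early.

What remains is the energy. One statement of convention covers it: what follows is electronic energy at ωB97M-V/def2-TZVP on geometries from B3LYP-D3(BJ)/def2-SVP in the gas phase wherever nothing else is named, with each barrier counted from the separated molecules. The cost of deforming each molecule to its shape at the saddle point is available separately, and the electronic distortion energy of partner A at B3LYP-D3(BJ)/def2-SVP in the gas phase, 20.2 kcal/mol, is larger than that of partner B, 9.4 kcal/mol. Set against this cost is an electronic interaction energy of -13.8 kcal/mol between the two distorted partners at the transition state at B3LYP-D3(BJ)/def2-SVP in the gas phase. On the geometry level itself the result is a 15.7 kcal/mol barrier in electronic energy above the separated molecules at B3LYP-D3(BJ)/def2-SVP in the gas phase. The overall step ends with a reaction energy of -36.7 kcal/mol in electronic energy between the separate, relaxed molecules of the two sides at ωB97M-V/def2-TZVP//B3LYP-D3(BJ)/def2-SVP in the gas phase. The remaining quantity is the height of the saddle point, which comes out as a 19.4 kcal/mol barrier in electronic energy above the separated molecules at ωB97M-V/def2-TZVP//B3LYP-D3(BJ)/def2-SVP in the gas phase. The blind forecast of 15.0 kcal/mol for the barrier in electronic energy above the separated molecules at ωB97M-V/def2-TZVP//B3LYP-D3(BJ)/def2-SVP in the gas phase came out 4.4 kcal/mol too low.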